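The forecaster saw only the structures of one step, `C[S@@:9](=[O:8])[S:6][CH2:7]C1CCCC1>>C[S:9][OH:8].C1CCC([CH:7]=[S:6])C1`, and its first thought was that the sulfinyl oxygen O8 should reach across to H7 on C7.

The step drawn here, read from left to right, is a syn elimination of a thiosulfinate over five centres, giving a thiocarbonyl compound and a sulfenic acid.

Which bonds have to change? As drawn, S9 carries the methyl group and O8 and is joined to S6. S6 is joined to C7, the carbon that bears the cyclopentyl ring. H7-O8 forms, while H7-C7 and S6-S9 break. C7-S6 rises to a double bond and S9-O8 drops to a single bond. The atoms O8, S9, S6, C7 and H7 make up a ring of five atoms at the transition state.

How high should the climb be? The forecaster reasoned that the weak sulfur-sulfur bond should keep the cost down. It thought the oxygen a good acceptor for the hydrogen. It also judged that a poorly basic oxygen would still have to pay for breaking a carbon-hydrogen bond. It expected a compound of this class to fall apart on gentle warming.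

How far should the bonds stretch? The forecaster expected the hydrogen to stand somewhat past the midpoint between carbon and oxygen. It expected the sulfur-sulfur bond to be lengthened but not yet severed.

What should the transition state look like? The forecaster pictured the bond breaking as roughly midway and the new carbon-sulfur pi bond as partly formed. It concluded that the transition state would be central.

What stands at the top of the path? The optimised saddle point has a single imaginary frequency of 1318i cm-1. Turning to the motion in that mode, of the stretching of the three forming and breaking bonds in the imaginary mode, H7-C7 makes up 52%, and of the stretching of the three forming and breaking bonds in the imaginary mode, H7-O8 makes up 48%. For the sulfur pair, of the stretching of the three forming and breaking bonds in the imaginary mode, S6-S9 makes up 0%.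

What are the distances? On the carbon side, the path opens with H7-C7 at 1.10 Å at the reactant end of the path, and the saddle point has H7-C7 at 1.38 Å at the transition state. The forecast of 1.35 Å for H7-C7 came out 0.03 Å too short, which counts as a hit. On the oxygen side, the saddle point has H7-O8 at 1.22 Å, and the path closes with H7-O8 at 0.98 Å at the product end of the path. Between the sulfur atoms, the path opens with S6-S9 at 2.24 Å at the reactant end of the path, and the saddle point has S6-S9 at 2.60 Å at the transition state. The forecast of 2.55 Å for S6-S9 came out 0.05 Å too short, which counts as a hit.

The charges are IAO charges and the bond orders are of Wiberg's kind, in the IAO basis, at B3LYP-D3(BJ)/def2-SVP. How far have the bonds come at the saddle point? The calculation has H7-C7 with a bond order of 0.42 at the transition state, H7-O8 with a bond order of 0.46 and S6-S9 with a bond order of 0.40. The bond order of H7-C7 at the transition state, 0.42, and that of S6-S9, 0.40, are about the same. Beside them stand C7-S6 with a bond order of 1.37 at the transition state and S9-O8 with a bond order of 1.10. In terms of progress, H7-C7 stands at 56% of its change in bond order, and H7-O8 stands at 55% of its change in bond order. For the sulfur pair, S6-S9 stands at 51% of its change in bond order. H7-C7 and H7-O8 are about equally far along at the transition state, and along the path H7-C7 and H7-O8 change together. Over the whole path, along the path the bonds change in one stage. On average the three forming and breaking bonds stand at 54% of their change in bond order at the transition state. The blind forecast that the transition state would be central holds: this is a central transition state.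

Where does the charge go? The sulfur S9 shows a charge of 0.96 e on S9 at the reactant end of the path and a charge of 0.68 e on S9 at the transition state. The oxygen shows a charge of -0.80 e on O8 at the reactant end of the path and a charge of -0.65 e on O8 at the transition state. The hydrogen shows a charge of 0.15 e on H7 at the reactant end of the path and a charge of 0.24 e on H7 at the transition state.

What does the step cost? Unless the sentence names something else, read every energy as free energy (low modes after Grimme, 1 M) at ωB97M-V/def2-TZVP on geometries from B3LYP-D3(BJ)/def2-SVP in the gas phase and every barrier as measured from the reactant at its lowest located minimum. Between the two sides the calculation places a 6.3 kcal/mol reaction energy between the separate, relaxed molecules of the two sides, in free energy (low modes after Grimme, 1 M) at ωB97M-V/def2-TZVP//B3LYP-D3(BJ)/def2-SVP in the gas phase. The climb to the saddle point comes out as a 22.6 kcal/mol barrier above the reactant at its lowest located minimum, in free energy (low modes after Grimme, 1 M) at ωB97M-V/def2-TZVP//B3LYP-D3(BJ)/def2-SVP in the gas phase. The blind forecast of 28.0 kcal/mol for the barrier in free energy (low modes after Grimme, 1 M) above the reactant at its lowest located minimum at ωB97M-V/def2-TZVP//B3LYP-D3(BJ)/def2-SVP in the gas phase came out 5.4 kcal/mol too high.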